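`N/[CH:5]=[C:3](\O)[C:8](=[O:1])[CH2:6]N`

For this step one bond has to be made, C6-C5, and one has to go: C6-C8 breaks. The starting material is `N/[CH:5]=[C:3](\O)[C:8](=[O:1])[CH2:6]N`. C8 is its ketone carbon, bonded to O1, to the aminomethyl carbon C6 and to C3, which carries the hydroxyl group. C3 in turn is double-bonded to C5, the carbon that bears the other amino group. In the product, `N[CH:5]([C:3](O)=[C:8]=[O:1])[CH2:6]N`, the aminomethyl group has left C8 and stands on C5. The drawn structures show what goes with that move: C3-C5 drops to a single bond, and C8-C3 rises to a double bond. C8 keeps O1 and is left with only two neighbours, O1 and C3, each joined to it by a double bond.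

At the saddle point four of the five labelled atoms form a ring, and outside that ring lies C8-O1, which is drawn as a double bond on both sides and changes only in its computed order. The saddle point and the minima on both sides of it were optimised at B3LYP-D3(BJ)/def2-SVP in the gas phase. The other levels took those geometries over as they were.

For somebody who wants to quote a barrier for this carbon shift, the questions are practical. What does going to another level do to the barrier? What does the dispersion term do to it? How high is the barrier at each level?

A convention comes before any energy: unless something else is named, an energy here is an electronic energy at B3LYP-D3(BJ)/def2-SVP in the gas phase, and a barrier is counted from the minimum at the reactant end of the path.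

The dispersion term can be taken by itself: at B3LYP-D3(BJ)/def2-SVP, in electronic energy, the D3(BJ) dispersion term moves the barrier, counted from the minimum at the reactant end of the path, by 0.8 kcal/mol, which counts as about the same. Next comes a change of level: in electronic energy in the gas phase, the change from B3LYP-D3(BJ)/def2-SVP to M06-2X/def2-TZVP//B3LYP-D3(BJ)/def2-SVP raises the barrier, counted from the minimum at the reactant end of the path, by 2.4 kcal/mol. For the remaining level, in electronic energy in the gas phase, the change from B3LYP-D3(BJ)/def2-SVP to ωB97M-V/def2-TZVP//B3LYP-D3(BJ)/def2-SVP raises the barrier, counted from the minimum at the reactant end of the path, by 1.9 kcal/mol.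

Now the barriers themselves, in the same order of levels: with the saddle point and the minima on both sides kept as optimised at B3LYP-D3(BJ)/def2-SVP, the barrier in electronic energy above the minimum at the reactant end of the path in the gas phase comes to 80.6 kcal/mol at B3LYP-D3(BJ)/def2-SVP, 81.3 kcal/mol at B3LYP/def2-SVP, 83.0 kcal/mol at M06-2X/def2-TZVP and 82.5 kcal/mol at ωB97M-V/def2-TZVP.

The last question is how the aminomethyl shift comes out in energy from one end of the path to the other. At the geometry's own level the calculation finds a 31.2 kcal/mol reaction energy in electronic energy between the minima at the two ends of the path at B3LYP-D3(BJ)/def2-SVP in the gas phase. With the dispersion term left out, the result is a 32.0 kcal/mol reaction energy in electronic energy between the minima at the two ends of the path at B3LYP/def2-SVP//B3LYP-D3(BJ)/def2-SVP in the gas phase. The next single points yield a 27.6 kcal/mol reaction energy in electronic energy between the minima at the two ends of the path at M06-2X/def2-TZVP//B3LYP-D3(BJ)/def2-SVP in the gas phase. The final set has a 27.2 kcal/mol reaction energy in electronic energy between the minima at the two ends of the path at ωB97M-V/def2-TZVP//B3LYP-D3(BJ)/def2-SVP in the gas phase.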